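What does it take for this seven-membered ring to throw out sulfur dioxide?

Let me sharpen that into one question: when the ring gives up its sulfur, how stretched are the two carbon-sulfur bonds at the saddle point, and what does the passage cost? Begin with the drawing: `COC[C:8]1=[CH:7][CH2:5][S:6](=O)(=O)[CH2:2][CH:3]=[C:4]1C>>COC/[C:8]([CH:7]=[CH2:5])=[C:4](\C)[CH:3]=[CH2:2].O=[S:6]=O`. As drawn, from left to right, this step is a cheletropic loss of sulfur dioxide from a 2,7-dihydrothiepine 1,1-dioxide to a hexa-1,3,5-triene whose middle double bond is cis along the chain. In the triene that forms, the chain runs cis through the middle double bond, so the two other groups on that bond, one of them a methyl group, stand cis to each other; whether the bond is labelled E or Z depends only on the priority ranks of its groups.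

Now walk around the ring, atom by atom. S6 carries two oxo groups and is bonded to two methylene carbons, C5 and C2. C5 is joined to C7, and C2 is joined to C3. The ring has two double bonds, C7-C8 and C4-C3, linked through the single bond C8-C4. C8 carries the methoxymethyl group, and C4 carries the methyl group.

Two bonds break, C5-S6 and C2-S6. In the drawing, C5-C7 rises to a double bond, as do C8-C4 and C3-C2. C7-C8 drops to a single bond, and so does C4-C3.

That leaves several open questions. How long are the bonds to sulfur at the saddle point? How much of each bond has gone there? Where does the saddle point lie between ring and triene? What becomes of the charge on sulfur?

Take the lengths to begin with. The optimised reactant has a C5-S6 distance of 1.85 Å at the reactant end of the path and a C2-S6 distance of 1.85 Å. The saddle point has C5-S6 at 2.31 Å and C2-S6 at 2.55 Å at the transition state.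

To put a figure on progress we need a scale, and here the bond orders are of Wiberg's kind, in the IAO basis and the charges are IAO charges, at B3LYP-D3(BJ)/def2-SVP. On that scale, C5-S6 stands at 65% of its change in bond order at the transition state, and C2-S6 stands at 76% of its change in bond order. Looking at the bond orders directly, the bond order of C2-S6 at the transition state, 0.18, is smaller than that of C5-S6, 0.30.

So where on the path are we? This is a late transition state.

Does the path pass through any intermediate stage? Along the path the bonds change in one stage.

Next, sulfur itself. The path starts with S6 with a charge of 1.90 e at the reactant end of the path and arrives at S6 with a charge of 1.45 e at the transition state.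

That brings us to the cost, and energies need a convention: unless something else is named, an energy here is an enthalpy at ωB97M-V/def2-TZVP on geometries from B3LYP-D3(BJ)/def2-SVP in the gas phase, and a barrier is counted from the reactant at its lowest located minimum. For the climb to the saddle point, the calculation gives a barrier of 38.1 kcal/mol in enthalpy above the reactant at its lowest located minimum at ωB97M-V/def2-TZVP//B3LYP-D3(BJ)/def2-SVP in the gas phase. Where does the step end, with the triene and sulfur dioxide apart? The calculation has a reaction energy of 24.1 kcal/mol in enthalpy between the separate, relaxed molecules of the two sides at ωB97M-V/def2-TZVP//B3LYP-D3(BJ)/def2-SVP in the gas phase.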